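In `[H]/[N:3]=[N:1]/[N:4](C)[CH:6]=O>>[H]/[N:3]=[N+:1](\[CH:6]=O)[N-:4]C`, C6-N1 has to be made and N4-C6 has to be broken. The steps of one class all share one pattern of changing bonds between the same elements; in this step a carbon-nitrogen bond forms and a carbon-nitrogen bond breaks; the members are steps that start from one molecule, taken from two public data sets and computed anew. For the class it counts which bonds change and which of them share an atom, nothing else in the molecule; no member has more than 9 non-hydrogen atoms.

What is the reactant? It is a neutral open chain of three nitrogen atoms, N3, N1 and N4, with N1 in the middle. N3 is a terminal nitrogen: it carries one hydrogen and a double bond to N1. N1 carries no substituent of its own, and its two bonding partners are the other two nitrogens of the chain. N4 has three single bonds: one to N1, one to a methyl group and one to the formyl carbon C6. C6 carries one hydrogen and a double bond to oxygen.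

Which atoms take part in the exchange of bonds? C6, N1 and N4 do. The two bonds named at the start share C6, and that carbon is the atom that changes its nitrogen partner. N1 and N4 are neighbours in the chain.

What is new in the product? The new bond is C6-N1. N1 now bears the formyl group and a formal positive charge, and N4 bears the methyl group and a formal negative charge. The product is a neutral molecule with its two formal charges on neighbouring atoms.

The two barriers are taken from the minimum at the reactant end of the path; one level serves throughout, B3LYP-D3(BJ)/def2-SVP, for geometries and harmonic frequencies too; free energies are for an ideal gas at 1 atm, 298.15 K; in this class one molecule passes through the saddle point. To reach a free energy of activation the electronic barrier is corrected for zero-point energy, for thermal enthalpy and, through minus the temperature times its change, for entropy. In free energy the barrier of this step reads 53.8 kcal/mol, in electronic energy 55.6 kcal/mol: they differ by the correction, -1.8 kcal/mol. Over 49 counted steps of the class: a median correction of -1.8 kcal/mol, -3.2 kcal/mol to -1.0 kcal/mol for four in five; this step's correction lies inside that range. An estimate for a further step of the class: its electronic barrier with 1.8 kcal/mol taken off, give or take 1.4 kcal/mol; at least four counted steps in five bear that out. Checked on this step itself: 53.8 kcal/mol from the rule, 53.8 kcal/mol from the calculation, a distance of 0.0 kcal/mol, inside the margin.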